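The cyclopropyl member: `C[Si:2](C)(C)[CH2:5][C:1](C1CC1)=[O:3]>>C[Si:2](C)(C)[O:3][C:1](C1CC1)=[CH2:5]`

The phenoxy member: `C[Si:2](C)(C)[CH2:5][C:1](Oc1ccccc1)=[O:3]>>C[Si:2](C)(C)[O:3][C:1](Oc1ccccc1)=[CH2:5]`

Each of the two reactions drawn here, read from left to right, is a 1,3-shift of a silyl group from carbon to oxygen.

Single change between the two structures: the group on C1, a cyclopropyl ring in the cyclopropyl member and a phenoxy group in the phenoxy member. The rest of the drawing is common to both. Each reactant carries a trimethylsilyl group, with silicon labelled Si2, on the methylene carbon C5. C5 is bonded to the carbonyl carbon C1, and O3 is the carbonyl oxygen. That makes the cyclopropyl member's reactant a ketone and the phenoxy member's reactant a phenyl ester.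

Bond changes, same for both: Si2-O3 forms and Si2-C5 breaks. C5-C1 rises to a double bond, and C1-O3 drops to a single bond.

Note to self on the position: the varied group sits on C1, the atom between C5 and O3. It is therefore next to both atoms that exchange a bond to silicon. The cyclopropyl member joins C1 through a ring carbon; the phenoxy member joins it through the phenoxy oxygen, a separate atom from O3.

Products: the cyclopropyl member gives a silyl enol ether with a terminal methylene at C5, and the phenoxy member gives a silyl ketene acetal, with C1 carrying both O3 and the phenoxy oxygen.

The two barriers have one kind of zero: the reactant at its lowest located minimum; both kinds of energy rest on the geometries computed at B3LYP-D3(BJ)/def2-SVP, and the harmonic frequencies are computed there too; which barrier is the lower is said only for gaps over 1.0 kcal/mol; the barriers are told at B3LYP-D3(BJ)/def2-SVP, in the gas phase, all of them; a free energy here means 298.15 K and an ideal gas at 1 atm for every molecule.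

The barriers in electronic energy are 34.1 kcal/mol for the cyclopropyl member and 40.4 kcal/mol for the phenoxy member; the gap is 6.3 kcal/mol, and the lower barrier is the cyclopropyl member's.

In free energy the barrier is 34.3 kcal/mol for the cyclopropyl member and 39.9 kcal/mol for the phenoxy member; the cyclopropyl member's is the lower by 5.6 kcal/mol.

Going from electronic energy to free energy, the barrier of the cyclopropyl member moves by +0.2 kcal/mol, that of the phenoxy member by -0.5 kcal/mol: the gap (the phenoxy member's barrier less the cyclopropyl member's) goes from +6.3 kcal/mol to +5.6 kcal/mol and so moves by 0.7 kcal/mol.

Over 196 counted pairs, made of 185 reactions of this class, a barrier's move has a median size of 0.4 kcal/mol, a gap's move one of 0.5 kcal/mol, and eight of ten gaps move by no more than 0.9 kcal/mol; 127 of the pairs have a gap that is called in electronic energy: in free energy the order is kept in 105 of these, turned round in none and too close to call in 22; this pair is one of those counted.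

Where a further pair of the class comes in, the gap in electronic energy stands for the gap in free energy, give or take 0.9 kcal/mol in eight cases of ten; the barriers themselves move no further in this class: 0.4 kcal/mol in the median against 0.5 kcal/mol; the 0.9 kcal/mol comes from the spread of the gaps' moves and holds nothing of the error of the harmonic treatment.

This pair's own move of the gap, 0.7 kcal/mol, lies within the 0.9 kcal/mol of eight in ten; and the order stands: the lower barrier is the cyclopropyl member's in electronic energy and in free energy.

How often such an estimate holds was counted on some computed cases of the class; for further cases it may hold less often.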